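Put the reaction in front of you and read the bonds off the drawing: `CC(=O)[C:5]#[N+:8][O-:7].CO/[CH:2]=[CH:4]/C#N>>CO[C@@H:2]1[C:5](C(C)=O)=[N:8][O:7][C@H:4]1C#N`. Which bonds have to be made? C5-C2 forms, and O7-C4 forms. Which have to be broken? None outright, as you can check atom by atom: C5-N8 drops to a double bond, and C2-C4 drops to a single bond. N8-O7 is drawn single on both sides.

Now take the partners one at a time. In `CC(=O)[C:5]#[N+:8][O-:7]` you have a nitrile oxide, a chain of C5, N8 and O7, with a triple bond between C5 and N8, a formal plus on N8 and a formal minus on O7. An acetyl group hangs on C5. In `CO/[CH:2]=[CH:4]/C#N` you have an alkene with its double bond between C2 and C4. C2 carries a methoxy group, C4 carries a cyano group, each of the two carbons keeps one hydrogen, and the two groups stand trans as drawn.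

So the chain brings three atoms and the alkene brings two. Which end goes to which? The product tells you: C5 is bonded to C2, the methoxy carbon, and O7 is bonded to C4, the cyano carbon. What do you get? In `CO[C@@H:2]1[C:5](C(C)=O)=[N:8][O:7][C@H:4]1C#N` you can walk a five-membered ring from C5 to N8, on to O7, to C4, to C2 and back to C5. The formal charges are gone, and C2 and C4 are stereocentres. The acetyl, methoxy and cyano groups come through untouched as drawn.

At the transition state the reacting atoms C2, C4, O7, N8 and C5 form a ring of five atoms. What does it cost to reach that arrangement?

Energies are electronic, at B3LYP-D3(BJ)/def2-SVP; the barrier is counted from the complex of the two partners; each number in a solvent rests on single points at the gas-phase geometries and is set against the gas phase; 0.5 kcal/mol or less counts as about the same. For this ring closure the calculation finds a barrier of 19.9 kcal/mol in the gas phase. In the conductor-like model acetonitrile raises the barrier by 0.4 kcal/mol and toluene raises it by 0.2 kcal/mol: both count as about the same as in the gas phase. In SMD acetonitrile raises the barrier by 0.4 kcal/mol and toluene raises it by 0.8 kcal/mol: the first counts as about the same as in the gas phase. For toluene SMD leaves the barrier 0.6 kcal/mol above the conductor-like model's, the larger of the two gaps between the models. The charges are IAO charges. The labelled atoms are C2, C4, C5, N8 and O7, the atoms of the new ring in the product as drawn, and at them C5-C2 and O7-C4 form, C5-N8 drops to a double bond, C2-C4 drops to a single bond, and N8-O7 is drawn single on both sides. The labelled atoms bear 0.28 e less charge, whatever its sign, at the transition state than at the reactant end of the path. In every 100 steps computed alike whose labelled atoms bear over 0.10 e less charge, signs aside, at the transition state, acetonitrile in the conductor-like model lowers the barrier in 31, raises it in 32 and leaves it about the same in 37: this step belongs to the 37 with about the same barrier; in SMD acetonitrile leaves this step's barrier about the same.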